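I begin with the bonds. `[RhH:1]<-1(<-[C-]#[O+])(<-[P](C)(c2ccccc2)C)(<-[CH2:2]=[CH:4]1CN(c1c(cccc1Cl)Cl)C1NCCN=1)<-[C-]#[O+]>>[Rh:1](<-[C-]#[O+])([C@@H:4]([CH3:2])CN(c1c(cccc1Cl)Cl)C1NCCN=1)(<-[C-]#[O+])<-[P](C)(C)c1ccccc1` By the drawing, C2-H1 forms, and Rh1-H1 and Rh1-C2 break. Behind both energies and geometries stands the neural network potential OrbMol v2. An arrow in the drawing marks a ligand atom that lends electrons to the metal, and arrows from neighbouring carbons stand together for one side-on hold. What sits on the metal? In the starting complex Rh1 bears dimethylphenylphosphine and two carbon monoxide ligands. H1 sits on Rh1 too. C2 is the terminal carbon of the alkene. C4 carries a methylene arm to a nitrogen. That nitrogen holds a dichlorophenyl ring and a five-membered ring with two further nitrogen atoms. The alkene starts turned across the bond from Rh1 to H1 and must line up on the way. The step is an insertion of an alkene into a rhodium-hydrogen bond that gives the branched alkyl.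

The forecast had the drawing, the type of step and a note on the start, and no number. It reasoned that turning the alkene about its axis to the metal gave up back-donation and made up a substantial part of the cost, on top of the hydrogen transfer. It took the two carbon monoxide ligands to pull density from the metal, loosening the hydride and making the alkene a fair acceptor, while the phosphine added moderate donation and some crowding. It judged that the branched route, which left C4 and its bulky arm on the crowded metal, pushed the barrier a little above that of the linear path. It weighed a strong new carbon-hydrogen bond against the lost electron count and a strained secondary alkyl, and settled on a mildly downhill step. It placed the saddle early to central, with the bond from the metal to the hydrogen only a little stretched and the forming bond still long, as the hydrogen stayed on the metal throughout.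

Now the calculation. One arrangement of the ligands was computed. OrbMol v2 approximates ωB97M-V/def2-TZVPD, and a small network trained at this level on similar steps corrected the electronic energies. Zero-point energy is left out of the electronic energies, and a hydrogen moves in this step. The scale is gas-phase electronic energy, from the first minimum. The path crosses a 14.2 kcal/mol barrier. The path was followed from a single initial conformer. The guess for the barrier, 13.0 kcal/mol, proved 1.2 kcal/mol too low. The step ends 4.1 kcal/mol below its start. The forecast of -5.0 kcal/mol for end minus start came out 0.9 kcal/mol too low.

I turn to the hydrogen. Rh1-H1 is 1.57 Å before the step and 1.62 Å at the saddle. The guess of 1.62 Å for Rh1-H1 in the transition state met the computed value. C2-H1 is 1.61 Å at the saddle point and 1.09 Å after the step. The guess for C2-H1 at the transition state, 1.68 Å, proved 0.07 Å too long. At the transition state the angle Rh1-H1-C2 comes to 89°. I turn to the carbons. Rh1-C2 is 2.26 Å at the transition state. At the transition state Rh1-C4 measures 2.16 Å. At the saddle point C4-C2 is 1.42 Å; it is 1.39 Å before the step and 1.53 Å after the step. The angle C4-Rh1-H1 is 79° in the transition structure. The earlier and later steps of the cycle were not computed.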